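Which bonds have to be made and broken in `COC(=O)C[CH2:2][C:6](=O)[CH:8]=[N+:4]=[N-:5]>>COC(=O)C[CH2:2][CH:8]=[C:6]=O.[N:4]#[N:5]`, and what does this step say for a further step of its class?

As drawn, from left to right, this step is a Wolff rearrangement.

C2-C8 has to form, while C2-C6 and C8-N4 have to break. The reactant `COC(=O)C[CH2:2][C:6](=O)[CH:8]=[N+:4]=[N-:5]` carries a methyl ester group at one end of its chain and a diazo ketone at the other. C6 is the ketone carbon: it bears the carbonyl oxygen and is bonded to C2 and C8. C2 is a methylene carbon, and a second methylene links it to the ester group. C8 bears one hydrogen and the diazo unit, in which N4 has the formal positive charge and the terminal N5 the formal negative charge. C2 passes from C6 to the neighbouring C8, taking its whole chain with it. N4 leaves C8 with N5 as dinitrogen, `[N:4]#[N:5]`, in which N4-N5 is a triple bond. C6-C8 rises to a double bond. The product `COC(=O)C[CH2:2][CH:8]=[C:6]=O` is a ketene: C6 holds only C8 and the oxygen, each by a double bond, and C8 holds C2 and its hydrogen.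

Barriers are told in electronic energy, at B3LYP-D3(BJ)/def2-SVP; the structures are the gas-phase ones throughout, and a solvent model is laid on them in single-point calculations; as its zero a barrier has the reactant at its lowest located minimum. This step's barrier is 44.2 kcal/mol in a conductor-like polarizable continuum model of acetonitrile and 45.0 kcal/mol in the SMD (solvation model based on density) continuum model of acetonitrile; that makes a shift of +0.8 kcal/mol. With 110 steps of this class counted, the shift of the barrier has +0.6 kcal/mol as its median and +0.3 kcal/mol to +0.8 kcal/mol as the span of eight in ten; this step belongs to those counted and lies at the upper edge of that span. For a further step that belongs to this class, add 0.6 kcal/mol to the value in the conductor-like model of acetonitrile, and the result estimates that step's barrier in the SMD model of acetonitrile, the margin being 0.3 kcal/mol, the farthest that the span runs from its median; the margin is on the shift alone, not on how true either model is. This step's barrier by the rule is 44.2 kcal/mol plus 0.6 kcal/mol, which is 44.8 kcal/mol; the calculation in the SMD model of acetonitrile gives 45.0 kcal/mol, a distance of 0.2 kcal/mol, inside the margin; had nothing been added, 0.8 kcal/mol would lie between the two. On the same geometries the more reliable ωB97M-V/def2-TZVP puts this step's gas-phase barrier 10.1 kcal/mol lower than B3LYP-D3(BJ)/def2-SVP does.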